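`[CH:4]#[N+:7][O-:6].COC(=O)[C:2]1=[CH:9]CCC1=O`

Two bonds have to be made here: C4-C2 forms and O6-C9 forms. None is broken outright. Alongside them, C4-N7 drops to a double bond and C2-C9 drops to a single bond.

The three-atom piece is `[CH:4]#[N+:7][O-:6]`, a linear chain with the carbon C4 at one end, the positively charged nitrogen N7 in the middle and the negatively charged oxygen O6 at the other end. Its partner is `COC(=O)[C:2]1=[CH:9]CCC1=O`, a five-membered carbocycle holding a ketone and a ring double bond. C2 of that double bond carries the methyl ester group and sits next to the ketone carbon; C9 carries a hydrogen and is joined to a ring methylene group. The carbon end of the chain goes to the substituted carbon C2 and the oxygen end goes to C9. The product `COC(=O)[C@@:2]12C(=O)CC[C@@H:9]1[O:6][N:7]=[CH:4]2` therefore has a new heterocycle fused onto the old carbocycle, with C2 as a quaternary centre that bears the ester group, and C9 as an oxygen-bearing centre with one hydrogen.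

At the saddle point the reacting atoms C4, N7, O6, C9 and C2 form a ring of five atoms, and a carbonyl group conjugated with the reacting double bond is s-cis to that bond. That saddle point and the minima on both sides of it were optimised at B3LYP-D3(BJ)/def2-SVP in the gas phase; each further level named below is a single point on those same structures.

As someone who wants to use such a figure in planning, I ask two plain things. How high is the barrier? And what figure comes back when the energy is taken again at another level?

A word on conventions before any energy: what follows is electronic energy at B3LYP-D3(BJ)/def2-SVP in the gas phase wherever nothing else is named, with each barrier counted from the separated molecules. For the climb to the saddle point the calculation gives a barrier in electronic energy above the separated molecules at B3LYP-D3(BJ)/def2-SVP in the gas phase that comes to 7.4 kcal/mol. For the whole step it returns a reaction energy of -39.6 kcal/mol in electronic energy between the separate, relaxed molecules of the two sides at B3LYP-D3(BJ)/def2-SVP in the gas phase.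

Now the other levels, one name at a time. The single point taken up at the start of this round has a barrier in electronic energy above the separated molecules at B3LYP/6-31G(d)//B3LYP-D3(BJ)/def2-SVP in the gas phase that comes to 13.3 kcal/mol, and in electronic energy in the gas phase, the change from B3LYP-D3(BJ)/def2-SVP to B3LYP/6-31G(d)//B3LYP-D3(BJ)/def2-SVP raises the barrier, counted from the separated molecules, by 5.9 kcal/mol. The step as a whole then has a reaction energy of -36.6 kcal/mol in electronic energy between the separate, relaxed molecules of the two sides at B3LYP/6-31G(d)//B3LYP-D3(BJ)/def2-SVP in the gas phase.

Next comes a second single point, where the computed value is a barrier in electronic energy above the separated molecules at B3LYP-D3(BJ)/def2-TZVP//B3LYP-D3(BJ)/def2-SVP in the gas phase that comes to 10.5 kcal/mol. Against the geometry's own level, in electronic energy in the gas phase, the change from B3LYP-D3(BJ)/def2-SVP to B3LYP-D3(BJ)/def2-TZVP//B3LYP-D3(BJ)/def2-SVP raises the barrier, counted from the separated molecules, by 3.0 kcal/mol. Its companion figure is a reaction energy of -35.5 kcal/mol in electronic energy between the separate, relaxed molecules of the two sides at B3LYP-D3(BJ)/def2-TZVP//B3LYP-D3(BJ)/def2-SVP in the gas phase.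

The remaining level yields a barrier in electronic energy above the separated molecules at ωB97M-V/def2-TZVP//B3LYP-D3(BJ)/def2-SVP in the gas phase that comes to 11.3 kcal/mol, together with a reaction energy of -46.0 kcal/mol in electronic energy between the separate, relaxed molecules of the two sides at ωB97M-V/def2-TZVP//B3LYP-D3(BJ)/def2-SVP in the gas phase. As for its shift, in electronic energy in the gas phase, the change from B3LYP-D3(BJ)/def2-SVP to ωB97M-V/def2-TZVP//B3LYP-D3(BJ)/def2-SVP raises the barrier, counted from the separated molecules, by 3.9 kcal/mol.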